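How high is the barrier to turning this amide? Start from the drawing: `c1n[c:2](ncc1)[C:1]([N:6]1[CH2:4]COC2(CCN(Cc3ccc(Cl)cc3)CC2)[CH2:3]1)=[O:5]`. The moving part is C1-N6, the bond from the carbonyl carbon to the nitrogen of a morpholine ring. What happens here is a turn about the bond from carbon to nitrogen in a tertiary amide. C1 also carries O5 and C2, the pyrimidine carbon between that ring's two nitrogens. C3 and C4 are the methylene neighbours of N6: C3 leads to the spiro carbon shared with a piperidine ring, whose nitrogen bears a chlorobenzyl group, and C4 leads toward the morpholine oxygen. The structures and energies were taken from OrbMol v2, a neural network potential.

A blind forecast came first; it saw the kind of step, the drawing and a short note on the start, and no number. The forecaster reasoned that C3 and C4, both methylene groups, left the two amide forms close in energy, and that the crowded spiro centre lay too far out to touch the barrier much. In that thinking, the cost came mainly from losing the overlap between the nitrogen lone pair and the carbonyl. An aryl acyl group often lowers that cost, the forecaster noted, but this electron-poor pyrimidine demanded more donation from nitrogen and pushed the barrier back up. At the transition state the forecaster pictured a pyramidalised nitrogen, its lone pair aimed away from the worst repulsion with the oxygen. With conjugation gone there, C1-N6 was taken to stretch toward a single bond.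

Barriers count from the starting form, in gas-phase electronic energy. The computation finds a barrier of 17.3 kcal/mol. The path was followed from a single initial conformer. The guess for the barrier, 15.5 kcal/mol, proved 1.8 kcal/mol too low. The end minus the start comes to 0.1 kcal/mol, and the two count as level. At the start C3 stands on the side of O5, and at the end C4 does.

Now read the geometry, beginning with the moving bond. C1-N6 runs from 1.35 Å through 1.43 Å at the transition state to 1.35 Å. For the axis at the saddle point the guess came to 1.44 Å, 0.01 Å too long. The total of the bond angles around N6 moves from 358° through about 330° at the saddle point to 359°. C1-O5 goes from 1.22 Å through 1.20 Å at the saddle point to 1.22 Å. C1-C2 keeps the value 1.51 Å from start to end.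

The dihedral angles follow the turn itself. At the saddle point the dihedral angle O5-C1-N6-C4 comes to 60°; it is about -170° at the start and about 5° at the end. The dihedral angle O5-C1-N6-C3 moves from about -10° through -63° in the transition structure to about 170°. At the transition state C3 and C4 straddle the carbonyl plane and lean toward O5. OrbMol v2 stands in for ωB97M-V with def2-TZVPD. Look last at the pyrimidine ring. A turn about C1-C2 comes with the motion. Only one of the two paths over the top was computed.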